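What barrier does the step below have in two kinds of calculation, where does it stand among the steps of its class, and what does that say for a next step? In `CO[CH2:7][CH2:1][NH:6]C=O>>O=C[NH+:6]=[CH-:1].CO[CH3:7]`, C7 carries a methoxy group and C1 carries the nitrogen N6, whose other substituent is a formyl group. The steps classed with this one are steps that start from one molecule, taken from two public data sets and computed anew; they share one pattern of bonds with it: a carbon-hydrogen bond forms, a carbon-carbon bond breaks, a carbon-hydrogen bond breaks and a carbon-nitrogen single bond becomes a double bond. Membership goes by the changing bonds and by which of them share an atom, not by what else the molecule bears; the largest member has 10 non-hydrogen atoms. The reactant is a formamide whose nitrogen N6 bears one hydrogen and a two-carbon chain ending in the methoxy group. Both carbons of that chain, C1 and C7, are methylene groups, and H1 is one of the two hydrogens on C1. One molecule gives two here. C7-C1 breaks, and the chain parts between its two carbons. C1-H1 breaks as well, and H1 passes to C7 in the new C7-H1 bond. C1-N6 rises to a double bond. At the saddle point C1, C7 and H1 form a three-membered ring, and N6 lies outside it. The product from the methoxy end is dimethyl ether, with C7 now a methyl group on oxygen. The other product is new in its C1-N6 double bond: C1 bears one hydrogen and a formal negative charge, and N6 bears a formal positive charge along with its hydrogen and the formyl group. On geometries from B3LYP-D3(BJ)/def2-SVP throughout: electronic energies in the gas phase, with barriers from the minimum at the reactant end of the path. -0.8 kcal/mol: by so much this step's barrier moves from B3LYP/def2-SVP, 98.0 kcal/mol, to B3LYP-D3(BJ)/def2-SVP, 97.2 kcal/mol. Among the 94 steps of its class computed alike the median move is 0.0 kcal/mol; between -0.5 kcal/mol and +0.4 kcal/mol lie eight of ten: this step lies under the lower end of that span. A small median move, 0.0 kcal/mol: the allowance is what to mind; the barrier at B3LYP-D3(BJ)/def2-SVP of a next step computed alike is estimated by its barrier at B3LYP/def2-SVP with the class's median added, give or take 0.5 kcal/mol: the sum lay that near in eight of ten or more of the steps counted. With nothing added this step's barriers at B3LYP/def2-SVP and at B3LYP-D3(BJ)/def2-SVP lie 0.8 kcal/mol apart; once the median is added the distance is 0.8 kcal/mol (the sum: 98.0 kcal/mol): outside the allowance. The 94 steps counted include this step.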